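What has to change in `C[SiH:7](C)[O:3]/[CH:9]=[CH:2]\[CH:6]=[N:4]\c1ccc(Br)cc1>>C[SiH:7](C)[N:4](c1ccc(Br)cc1)/[CH:6]=[CH:2]\[CH:9]=[O:3]`, and how high is the barrier of that change?

The bond N4-Si7 has to form and the bond O3-Si7 has to break. The step drawn here, read from left to right, is a 1,5-shift of a silyl group from oxygen to nitrogen.

Take the reactant atom by atom. Si7 carries two methyl groups and one hydrogen, and its fourth bond is the one to O3. O3 is bonded to C9, and C9 is joined by a double bond to C2. C2 is joined by a single bond to C6, and C6 is joined by a double bond to N4. The chain between the two heteroatoms therefore reads O3, C9, C2, C6, N4, and C9, C2 and C6 each carry one hydrogen. N4 bears a phenyl ring as its remaining substituent, with bromine para to N4. One end of the chain is a silyl ether of an enol, and the other end is an imine. On the double bond between C9 and C2, O3 and C6 stand cis as drawn. On the double bond between C6 and N4, C2 and the phenyl ring stand trans as drawn. Neither structure carries a formal charge.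

Four further bonds change in the same step. C6-C2 rises to a double bond, and C9-O3 rises to a double bond. N4-C6 drops to a single bond, and C2-C9 drops to a single bond.

The product, `C[SiH:7](C)[N:4](/[CH:6]=[CH:2]\[CH:9]=[O:3])c1ccc(Br)cc1`, is an aldehyde at C9, and its O3 bears no silicon. N4 now bears Si7, C6 and the phenyl ring. On the new double bond between C6 and C2, N4 and C9 stand cis as drawn.

Counted from the reactant at its lowest located minimum; in this class one molecule passes through the saddle point; all at B3LYP-D3(BJ)/def2-SVP, geometries and harmonic frequencies too, as an ideal gas at 298.15 K and 1 atm. Added here are the changes in zero-point energy and thermal enthalpy and the entropy term, which is minus the temperature times the change in entropy. The barrier goes from 7.7 kcal/mol in electronic energy to 9.8 kcal/mol in free energy: by +2.1 kcal/mol. By itself the entropy term is +2.5 kcal/mol: on one molecule's way to the saddle point, translation and nearly all rotation stay as they were. In the 46 reactions counted for this class the median correction is +2.3 kcal/mol, four in five from +1.7 kcal/mol to +3.6 kcal/mol; here it lies inside that range. A margin of 1.3 kcal/mol around the electronic barrier plus 2.3 kcal/mol took in at least four in five of these reactions: keep it for a further reaction. Here: 10.0 kcal/mol by the sum, 9.8 kcal/mol by the calculation: 0.2 kcal/mol apart, inside the margin.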